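The bonds to make and break can be read off `C[Si](C)(C)[C@:7]1(C)[C:3](C)=[CH:9][C:2]1=O>>C[Si](C)(C)/[C:7](C)=[C:3](\C)[CH:9]=[C:2]=O`: C2-C7 breaks, C3-C7 rises to a double bond, C2-C9 rises to a double bond, and C9-C3 drops to a single bond. The step drawn here, read from left to right, is an electrocyclic ring opening of a cyclobutenone to a vinylketene. Every pair of atoms bonded in the product is already bonded in the reactant, so the step opens a ring and links no new atoms. On the left stands `C[C:3]1=[CH:9][C:2](=O)[C@:7]1(C)[Si](C)(C)C`, a ketone in a four-membered ring that also holds one carbon-carbon double bond. On the right stands `C/[C:3]([CH:9]=[C:2]=O)=[C:7](/C)[Si](C)(C)C`, an open chain that ends in a ketene. C2 is the carbonyl carbon of the ketone on the left and the central carbon of the ketene on the right, where it has double bonds to C9 and to oxygen. C7 is the ring carbon that bears the trimethylsilyl group and a methyl group, a stereocentre as drawn on the left; on the right that stereocentre is gone. C3 bears a methyl group and C9 one hydrogen. The product is drawn with one fixed geometry at C3-C7: the trimethylsilyl group stands on the same side as the methyl group of C3, and the methyl group of C7 stands on the same side as C9. Both reaction energies are taken between the reactant and the product, each at its lowest located minimum, the reactant side's energy being taken off the product side's; in this class one molecule becomes another; the level is B3LYP-D3(BJ)/def2-SVP in the gas phase, for geometries and harmonic frequencies too; free energies are for ideal gases at 298.15 K, each species at 1 atm. The electronic reaction energy of this step, 3.5 kcal/mol, becomes 2.1 kcal/mol in free energy: the correction amounts to -1.4 kcal/mol. -1.2 kcal/mol is the entropy term by itself: with the count of molecules unchanged, translation carries over and rotation nearly so; the remaining -0.2 kcal/mol of the correction comes from zero-point energy and thermal enthalpy. Over 14,077 computed steps of every class in which one molecule becomes another (up to 26 non-hydrogen atoms), the correction has a median of 0.0 kcal/mol, and four in five lie between -1.7 kcal/mol and +2.8 kcal/mol; for any such step of a class not counted here the electronic reaction energy stands as the estimate; margin 2.8 kcal/mol. Narrowed to this class (919 counted steps) the median correction is -1.8 kcal/mol and four in five fall between -2.7 kcal/mol and -0.9 kcal/mol; this step's own correction lies inside that range. The reaction energy in free energy of a further step of this class is estimated by its electronic reaction energy less 1.8 kcal/mol, the margin being 0.9 kcal/mol, that range's farthest reach from its median; it is the correction's spread that the margin measures: how accurate the reaction energy is at this level is another matter. On this step the coarser rule adds nothing: 3.5 kcal/mol against 2.1 kcal/mol computed, 1.4 kcal/mol apart, inside the coarser rule's margin of 2.8 kcal/mol. By the class's rule the estimate is 3.5 kcal/mol less 1.8 kcal/mol, or 1.7 kcal/mol: a gap of 0.4 kcal/mol to the computed 2.1 kcal/mol, inside that rule's margin of 0.9 kcal/mol; of the two the class's rule lands nearer.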